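Notes to self on the cycloaddition of `CC(=O)[N-:3][N+:2](C)=[CH2:5]` with `COC(=O)[CH:4]=[CH2:7]`, giving `COC(=O)[C@@H:4]1[CH2:5][N:2](C)[N:3](C(C)=O)[CH2:7]1`.

What the drawings show. In the dipole, C5 is a methylene end doubly bonded to N2. N2 carries a methyl group and the formal positive charge. N3 carries the formal negative charge and sits next to an acetyl group. In the acrylate, C4 is the alkene carbon that bears the methyl ester group, and C7 is the unsubstituted methylene end. In the product the ester is still on C4, the methyl still on N2 and the acetyl still on N3.

Bond bookkeeping. C5-C4 forms and N3-C7 forms, so a ring closes through C4, C5, N2, N3 and C7. The product ring has five members, with the two nitrogens adjacent. C5-N2 drops to a single bond and C4-C7 drops to a single bond. The formal charges on N2 and N3 are gone in the product. So the ester-bearing carbon joins the methylene carbon of the dipole, and the free alkene end joins the acylated nitrogen. The transition state treated here is the exo one, with the acrylate s-cis.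

Questions to carry along the path. How many stages does the path have? Where on it does the transition state lie? How high is the barrier? How long are the two new bonds near the start of the bond-changing stretch, and how long at its end?

Conventions, once, so I do not trip over them when rereading: bond orders are Wiberg bond orders in the IAO basis; and the level is B3LYP-D3(BJ)/def2-SVP in the gas phase and the energies are given in electronic energy, unless something else is named; a barrier is counted from the complex of the two partners.

On the number of stages, the path runs in one stage.

Now the reactant end, with an eye on the two gaps C5-C4 and N3-C7 and on the energy there. In the calculation, at 24% of the stretch of the path in which the bonds change the electronic energy at B3LYP-D3(BJ)/def2-SVP in the gas phase is 2.8 kcal/mol above the complex of the two partners, with C5-C4 at 2.65 Å (bond order 0.12), N3-C7 at 2.31 Å (0.21).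

Next thing to find is the top of the profile. On its position, the transition state lies at 42% of the stretch of the path in which the bonds change. Judged by how far the bond changes have come, the transition state is early.

Then the height. The computed path has a barrier in electronic energy above the complex of the two partners at B3LYP-D3(BJ)/def2-SVP in the gas phase that comes to 3.8 kcal/mol. The single-point refinement on the same geometries yields a barrier in electronic energy above the complex of the two partners at ωB97M-V/def2-TZVP//B3LYP-D3(BJ)/def2-SVP in the gas phase that comes to 6.8 kcal/mol.

For each new bond there is also a midpoint of its change to note. For the carbon-carbon bond, C5-C4 is half changed at 62% of the stretch of the path in which the bonds change. For the nitrogen-carbon bond, N3-C7 is half changed at 55% of that stretch.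

Finally the product end, where the thing to check is what the ring bonds C5-C4 and N3-C7 look like and where the energy stands. The optimised path shows that at 99% of the stretch of the path in which the bonds change the electronic energy at B3LYP-D3(BJ)/def2-SVP in the gas phase is 31.2 kcal/mol below the complex of the two partners, with C5-C4 at 1.67 Å (bond order 0.89), N3-C7 at 1.55 Å (0.92).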